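`CC(=O)[N:5]1C[CH2:7]1`

N5-H7 to be made and C7-H7 to be broken: what does this take in `CC(=O)[N:5]1C[CH2:7]1>>CC(=O)[NH+:5]1C[CH-:7]1`, and what barrier goes with the step? In this step, as in every member of its class, a hydrogen-nitrogen bond forms and a carbon-hydrogen bond breaks; the members are steps that start from one molecule, all from two public data sets and recomputed here. In the steps of one class the same bonds change and the same ones share an atom; the members have at most 9 non-hydrogen atoms. The reactant is an amide of aziridine: an acetyl group, a carbonyl carbon carrying a methyl group and a doubly bonded oxygen, stands on the ring nitrogen N5. The ring has three atoms: N5, C7 and one further carbon, a methylene group. N5 bears no hydrogen and no charge; its three bonds go to the acetyl carbon and to the two ring carbons. C7 is a second methylene carbon, bonded to N5 and to the other ring carbon, and one of its two hydrogens is H7. C7-H7 breaks and N5-H7 forms, which carries H7 between two neighbouring ring atoms. At the saddle point the reacting atoms N5, C7 and H7 form a ring of three atoms. In the product N5 bears the former H7 and carries a formal positive charge, while C7 holds one hydrogen and a formal negative charge. In this class one molecule passes through the saddle point; its barriers here are measured from the minimum at the reactant end of the path, at B3LYP-D3(BJ)/def2-SVP, gas phase, on that level's own geometries and harmonic frequencies. To the electronic barrier is added the change in zero-point energy, the energy that a molecule's vibrations keep even at absolute zero. The electronic barrier of this step, 70.2 kcal/mol, becomes 66.9 kcal/mol with zero-point energy: the correction amounts to -3.3 kcal/mol. The class is counted over 197 steps: their median correction is -3.7 kcal/mol, and four in five of them fall between -4.3 kcal/mol and -3.2 kcal/mol; the step told here lies inside that range. With only the electronic barrier of a further step in hand: take off 3.7 kcal/mol, keep 0.6 kcal/mol as margin; at least four of five counted steps lay inside. For this step the median correction gives 66.5 kcal/mol, the computed barrier 66.9 kcal/mol: a gap of 0.4 kcal/mol, inside the margin.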